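`C[C:2](=[O:6])[CH:9]=[C:4]=[O:1].COCC[CH:7]=[O:5]`

Both reactions use the same aldehyde, `COCCC=O`, and its partner has the same chain in each case: C2 carries O6 and is joined through C9 to C4, which ends in O1. With labels on the reacting atoms, the methyl member is drawn as `C[C:2](=[O:6])[CH:9]=[C:4]=[O:1].COCC[CH:7]=[O:5]>>COCC[C@@H:7]1[O:6][C:2](C)=[CH:9][C:4](=[O:1])[O:5]1`. In both reactions O6-C7 forms and C4-O5 forms. Along the way O6-C2 drops to a single bond, C2-C9 rises to a double bond, and C9-C4 and C7-O5 each drop to a single bond. The product of each reaction holds a six-membered ring.

What differs between the two? The trifluoromethyl member starts from `FC(F)(F)[C:2]([CH:9]=[C:4]=[O:1])=[O:6]`, with a trifluoromethyl group on C2 in place of the methyl group. C2 forms no new bond of its own, yet it is a reacting atom: two of its bonds change order, and its oxygen, O6, is one end of O6-C7. C4, the carbon of the other new bond, is joined to C2 through C9.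

What does this one change do to the barrier? Throughout, unless something else is named, an energy here is an electronic energy at ωB97M-V/def2-TZVP on geometries from B3LYP-D3(BJ)/def2-SVP in the gas phase, and a barrier is counted from the separated molecules. For this pair, from the methyl member to the trifluoromethyl member the barrier in electronic energy above the separated molecules at ωB97M-V/def2-TZVP//B3LYP-D3(BJ)/def2-SVP in the gas phase goes down by 1.9 kcal/mol, from 3.5 kcal/mol to 1.6 kcal/mol.

Where on the path does each saddle point stand? Here the bond orders are of Wiberg's kind, in the IAO basis, at B3LYP-D3(BJ)/def2-SVP. In the calculation, the transition state is early in both members.

How far has O6-C7 come, the new bond at the oxygen on C2, and how far has C4-O5, the new bond at the other end of the chain? The optimised structures give one answer for both bonds: the two members are about the same in the mean share of their change in bond order that the two forming bonds have made, the share of its change in bond order that O6-C7 has made and the share of its change in bond order that C4-O5 has made, all at the transition state.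

How evenly do the bonds change in each member? On this question the calculation separates the pair: the synchronicity at the transition state of the methyl member, 0.61, is larger than that at the transition state of the trifluoromethyl member, 0.49.

Where does each reaction end? Once the ring is closed, the reaction energy in electronic energy between the separate, relaxed molecules of the two sides at ωB97M-V/def2-TZVP//B3LYP-D3(BJ)/def2-SVP in the gas phase for the methyl member, -32.5 kcal/mol, and that for the trifluoromethyl member, -31.7 kcal/mol, are about the same.

What do the two barriers look like with the energies taken at the level of the geometries themselves? There, the barrier in electronic energy above the separated molecules at B3LYP-D3(BJ)/def2-SVP in the gas phase for the methyl member, -2.6 kcal/mol, is higher than that for the trifluoromethyl member, -4.3 kcal/mol.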